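The bonds to be made and broken carry the atom labels of `[BH3-:6][NH3+:7].CCOC(C)(C)[CH:1]=[O:3]>>[BH2:6][NH2:7].CCOC(C)(C)[CH2:1][OH:3]`. One partner is ammonia borane, in which boron B6 bears three hydrogens and a formal negative charge, and nitrogen N7 bears three hydrogens and a formal positive charge, the two atoms being directly bonded. The other partner is an aldehyde: the formyl carbon C1 bears one hydrogen, is double-bonded to the oxygen O3, and stands on a saturated carbon that carries two methyl groups and an ethoxy group. Two hydrogens pass between the partners. H6 is a hydrogen on boron: B6-H6 breaks and H6-C1 forms. H7 is a hydrogen on nitrogen: H7-N7 breaks and H7-O3 forms. C1-O3 drops to a single bond. The new bonds give C1 two hydrogens and O3 one, a primary alcohol, while B6 and N7 now bear two hydrogens each and no formal charge. Of this reaction's class 41 reactions are computed by us and summarised on a card (the numbers of one class's reactions, counted together); each is, as drawn, a transfer of two hydrogens from an amine borane to a carbonyl group; they all pair ammonia borane with an aldehyde whose formyl group stands on a saturated carbon, or a ketone, or an amine borane with formaldehyde, an aldehyde whose formyl group stands on a saturated carbon, or a ketone; each holds 8 to 11 non-hydrogen atoms in all. Energies are electronic energies at ωB97M-V/def2-TZVP//B3LYP-D3(BJ)/def2-SVP in the gas phase; a barrier counts from the separated molecules. Half of the card's barriers lie under 3.4 kcal/mol, half over it; the middle eight tenths reach from 1.3 kcal/mol to 7.8 kcal/mol. For a member left out, the estimate by the others' median lies 2.3 kcal/mol from its calculated barrier on the mean; it comes within two kcal/mol for 46% of the members. Left out in its turn, this reaction is given 3.6 kcal/mol. For this reaction the calculation gives a barrier of 3.4 kcal/mol. Among the card's barriers this one lies inside the span that holds eight of ten. The estimate missed by 0.2 kcal/mol, too high; that is smaller than the card's mean error of 2.3 kcal/mol. At the saddle point, for H7-O3 eight of ten of the card's reactions have 1.31 Å to 1.44 Å, the card estimates 1.38 Å, and the calculation gives 1.40 Å; for H6-C1 eight of ten of the card's reactions have 1.37 Å to 1.42 Å, the card estimates 1.40 Å, and the calculation gives 1.42 Å; for H7-N7 eight of ten of the card's reactions have 1.11 Å to 1.18 Å, the card estimates 1.14 Å, and the calculation gives 1.13 Å; for B6-H6 eight of ten of the card's reactions have 1.35 Å to 1.38 Å, the card estimates 1.36 Å, and the calculation gives 1.35 Å.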